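`CS(=O)(=O)[N:2]=[N+:1]=[N-:6].CC(C)(C)OC[C:3]#[CH:5]>>CC(C)(C)OC[c:3]1[n:2](S(C)(=O)=O)[n:1][n:6][cH:5]1`

`CS(=O)(=O)[N:2]=[N+:1]=[N-:6].Brc1ccc(C[C:3]#[CH:5])cc1>>CS(=O)(=O)[n:2]1[n:1][n:6][cH:5][c:3]1Cc1ccc(Br)cc1`

The two reactions shown share their class: either one, taken from left to right as drawn, is a 1,3-dipolar cycloaddition of an azide to an alkyne.

Both reactions start from the same azide: a methylsulfonyl group on N2, with the azide chain running from N2 through N1 to N6. Its partner on the left-hand side is in each case a terminal alkyne with the triple bond C3-C5, where C5 carries the hydrogen and C3 carries a methylene group. On the right-hand side each reaction has one molecule, built around a five-membered triazole ring. The change between the two sides is the same for both members. N2-C3 forms and N6-C5 forms, which ties the two ends of the azide chain to the two alkyne carbons. No bond is gone as drawn. C3-C5, a triple bond on the left, is a double bond in the ring on the right. The one group that differs hangs on the methylene. In the tert-butoxy member the methylene is joined through oxygen to a tert-butyl group, and in the 4-bromophenyl member it is joined directly to a benzene ring with bromine at the para position. On both sides of each reaction this group stands one methylene away from C3. It sits on none of the atoms whose bonds change, but on a neighbour of one.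

For both members the reaction energy is taken between the separate, relaxed molecules of the two sides, right-hand side less left-hand side; what is compared throughout is the electronic reaction energy in the gas phase; which member has the lower, that is the more negative, reaction energy is said only for differences above 1.0 kcal/mol; at neither level is a structure relaxed again: reactants and products stand as optimised at B3LYP-D3(BJ)/def2-SVP.

For the reaction energy at B3LYP-D3(BJ)/def2-SVP the calculation returns -72.8 kcal/mol for the tert-butoxy member and -71.4 kcal/mol for the 4-bromophenyl member; the tert-butoxy member's reaction energy is the lower of the two, by 1.4 kcal/mol.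

At B3LYP-D3(BJ)/def2-TZVP the reaction energy of the tert-butoxy member is -61.2 kcal/mol and that of the 4-bromophenyl member -61.4 kcal/mol; the two differ by 0.2 kcal/mol: too close to call.

The 4-bromophenyl member's reaction energy less the tert-butoxy member's equals the energy of an exchange on paper, in which the 4-bromophenyl member's reaction runs forwards and the tert-butoxy member's backwards.

The step from B3LYP-D3(BJ)/def2-SVP to B3LYP-D3(BJ)/def2-TZVP changes the reaction energy of the tert-butoxy member by +11.6 kcal/mol and that of the 4-bromophenyl member by +10.0 kcal/mol: the difference goes from +1.4 kcal/mol to -0.2 kcal/mol, a change of 1.6 kcal/mol.

For this class the count runs over 420 pairs, which draw on 327 reactions: 0.5 kcal/mol is the median size of a difference's change, 8.3 kcal/mol that of a reaction energy's shift; in eight pairs out of ten the change is 0.9 kcal/mol or less; of 264 pairs with a lower member at B3LYP-D3(BJ)/def2-SVP, that member is still the lower at B3LYP-D3(BJ)/def2-TZVP in 236, the other one in none, and the call is too close in 28; this pair was itself counted.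

For one more pair from the class, no correction is applied: the difference at B3LYP-D3(BJ)/def2-SVP is taken over at B3LYP-D3(BJ)/def2-TZVP, and eight times out of ten that misses by 0.9 kcal/mol or less; of the 264 ranked pairs the ranking survives in 236; for a single reaction energy the median shift is 8.3 kcal/mol, two times the difference's 0.5 kcal/mol or more; the accuracy of either level is not what these counts test.

Carried over unchanged, this pair's difference would be off by 1.6 kcal/mol, outside the 0.9 kcal/mol allowed; and a ranking is possible at B3LYP-D3(BJ)/def2-SVP (the tert-butoxy member lower) but not at B3LYP-D3(BJ)/def2-TZVP.

How often such an estimate holds was counted on some computed cases of the class; for further cases it may hold less often.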